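`C[N+:2](=[CH2:8])[N-:1]C(=O)C(F)(F)F.Brc1ccc([C:3]#[CH:4])cc1>>C[N:2]1[CH2:8][CH:4]=[C:3](c2ccc(Br)cc2)[N:1]1C(=O)C(F)(F)F`

`COC(=O)[N-:1][N+:2](C)=[CH2:8].Brc1ccc([C:3]#[CH:4])cc1>>COC(=O)[N:1]1[N:2](C)[CH2:8][CH:4]=[C:3]1c1ccc(Br)cc1`

As drawn, from left to right, either reaction is a 1,3-dipolar cycloaddition of an azomethine imine to an alkyne.

The single change between the two structures lies in the group on the carbonyl carbon of the azomethine imine: a trifluoromethyl group in the trifluoromethyl member, a methoxy group in the methoxy member. That carbonyl carbon is bonded to N1, an atom that gains a bond in the reaction. The changed group stands one atom away from N1 and is attached to no reacting atom. The rest of the azomethine imine is the same in both members: a chain of three atoms, made up of the methylene carbon C8, N2 with its methyl group, and N1. N2 carries the positive formal charge, N1 carries the negative one, and C8-N2 is drawn as a double bond. The partner in both members is one terminal alkyne: C4 carries a hydrogen, C3 carries a benzene ring with a bromine atom para to the alkyne, and C3-C4 is a triple bond. Two bonds form, C8-C4 and N1-C3, and no bond breaks. C8-N2 drops to a single bond, and C3-C4 stands as a double bond in the product. Each product is a neutral five-membered ring of N1, N2, C8, C4 and C3. In it, N1 keeps its carbonyl group, N2 keeps its methyl group, C8 is a methylene carbon, C4 carries one hydrogen, and C3 carries the bromophenyl ring.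

The energies at both levels rest on the geometries optimised at B3LYP-D3(BJ)/def2-SVP; both members' barriers are counted from the separated molecules; the numbers compared are electronic energies in the gas phase; two barriers that lie 1.0 kcal/mol or less apart count as too close to call.

At M06-2X/def2-TZVP one finds a barrier of 13.0 kcal/mol for the trifluoromethyl member and of 7.4 kcal/mol for the methoxy member; the methoxy member's is the lower by 5.6 kcal/mol.

At ωB97M-V/def2-TZVP the barrier is 12.2 kcal/mol for the trifluoromethyl member and 6.0 kcal/mol for the methoxy member; between the two lies a gap of 6.2 kcal/mol, the methoxy member being the lower.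

The trifluoromethyl member's barrier moves by -0.8 kcal/mol from M06-2X/def2-TZVP to ωB97M-V/def2-TZVP, the methoxy member's by -1.4 kcal/mol; the methoxy member's barrier less the trifluoromethyl member's makes a gap of -5.6 kcal/mol before the change and of -6.2 kcal/mol after, a move of 0.6 kcal/mol.

For the 259 pairs counted in this class, which 252 reactions make up, barriers move by 1.0 kcal/mol in the median, gaps by 0.2 kcal/mol, each taken without its sign; in eight of ten pairs the gap moves by 0.4 kcal/mol at most; taken over the 197 pairs whose gap is called at M06-2X/def2-TZVP: the same order at ωB97M-V/def2-TZVP in 196, the other order in none, too close to call in 1; the class's count takes in this pair too.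

Should a further pair of this class come up, the gap at ωB97M-V/def2-TZVP is usually found within 0.4 kcal/mol of the gap at M06-2X/def2-TZVP; a single barrier is another matter: its median move, 1.0 kcal/mol, is at least twice the gap's, 0.2 kcal/mol; what is counted is what the change of level does to a pair's gap, not the error of either level.

This pair's gap moves by 0.6 kcal/mol, beyond the allowance of 0.4 kcal/mol; the pair's order holds: the methoxy member has the lower barrier at M06-2X/def2-TZVP and at ωB97M-V/def2-TZVP.

How often such an estimate holds was counted on some computed cases of the class; for further cases it may hold less often.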